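Let me think this through from where the forecaster stood. The forecaster saw the structures, the bonds that change, the level, the medium and what was asked. It saw no number of the calculation. I start from the same place.

Here is the step as drawn: `Fc1c(F)c(F)c([N:3]=[N+:2]=[N-:1])c(F)c1F.C/[CH:8]=[CH:6]/C=O>>C[C@@H:8]1[N:3](c2c(F)c(F)c(F)c(F)c2F)[N:2]=[N:1][C@H:6]1C=O`. The step drawn here, read from left to right, is a 1,3-dipolar cycloaddition of an azide to an alkene. Partner A is `[N-:1]=[N+:2]=[N:3]c1c(F)c(F)c(F)c(F)c1F`, which bears N1, N2 and N3, and partner B is `C/[CH:8]=[CH:6]/C=O`, which bears C6 and C8.

I read the atoms off the drawing. The pentafluorophenyl ring stands on N3. The aldehyde group stands on C6 and the methyl group on C8. Two bonds form, N3-C8 and N1-C6. The ring of the product has five atoms: three nitrogen and two carbon.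

Now the forecaster's line of thought, one step at a time. The forecaster reasoned that the fluorinated ring would pull electron density out of partner A. It reasoned that the aldehyde group would leave partner B electron poor as well. Neither partner would then be a strong donor toward the other. The forecaster expected that mismatch to push the barrier upward. The forecaster mistook N1 for the more nucleophilic end of partner A, reasoning that the aryl ring on N3 would withdraw density, but in an azide that end is the substituted nitrogen, N3. It also mistook C6 for the carbon best able to accept density, through conjugation with the carbonyl, but that conjugation makes the β carbon, C8, the electrophilic end of the alkene. The forecaster concluded that N1-C6 would be somewhat more advanced than N3-C8. Both distances should stay long at the saddle point. The forecaster reasoned that the need for both partners to bend would put the transition state midway along the path.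

I leave the forecast here and go to the calculation. I begin at the saddle point, with the contact at the aryl-bearing nitrogen. The optimised structure has an N3-C8 distance of 2.09 Å at the transition state. The forecast of 2.32 Å for N3-C8 turned out 0.23 Å too long. The contact at the aldehyde-bearing carbon comes next. In the same structure I read an N1-C6 distance of 2.19 Å. The forecast of 2.15 Å for N1-C6 turned out 0.04 Å too short, which counts as a hit. At the closed ring I find an N3-C8 distance of 1.48 Å at the product end of the path and an N1-C6 distance of 1.49 Å.

How far have the bonds come? A length is a distance. I also want a measure of bonding. The bond orders are of Wiberg's kind, in the IAO basis and the charges are IAO charges, at B3LYP-D3(BJ)/def2-SVP. The saddle point carries an N3-C8 bond order of 0.35 at the transition state and an N1-C6 bond order of 0.33. Inside the partners sit a C8-C6 bond order of 1.44 and an N1-N2 bond order of 2.13. N3-C8 has covered 37% of the way to its product bond order, and N1-C6 has covered 34% of the way to its product bond order. N3-C8 and N1-C6 are about equally far along at the transition state. On average the two forming bonds stand at 35% of their change in bond order at the transition state. The path runs in one stage.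

Where does that leave the saddle point on the path? The blind forecast that the transition state would be central does not hold: the transition state is early.

Now I need energies. What follows is free energy (harmonic, 1 M) at ωB97M-V/def2-TZVP on geometries from B3LYP-D3(BJ)/def2-SVP in the gas phase, with each barrier counted from the complex of the two partners, wherever nothing else is named. I split the climb into bending and contact. The electronic distortion energy of partner A at B3LYP-D3(BJ)/def2-SVP in the gas phase, 20.1 kcal/mol, is larger than that of partner B, 8.5 kcal/mol. Against that stands an electronic interaction energy of -18.0 kcal/mol between the two distorted partners at the transition state at B3LYP-D3(BJ)/def2-SVP in the gas phase. The step as a whole has a -14.9 kcal/mol reaction energy in free energy (harmonic, 1 M) between the minima at the two ends of the path at ωB97M-V/def2-TZVP//B3LYP-D3(BJ)/def2-SVP in the gas phase.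

Last comes the height I have been heading for. The barrier in free energy (harmonic, 1 M) above the complex of the two partners in the gas phase, always with the saddle point and the minima on both sides as optimised at B3LYP-D3(BJ)/def2-SVP, comes to 22.9 kcal/mol at B3LYP-D3(BJ)/def2-SVP, 28.5 kcal/mol at M06-2X/def2-TZVP, 21.8 kcal/mol at PBE0-D3(BJ)/def2-SVP, 21.7 kcal/mol at PBE0-D3(BJ)/def2-TZVP and 26.1 kcal/mol at ωB97M-V/def2-TZVP. The blind forecast of 25.5 kcal/mol for the barrier in free energy (harmonic, 1 M) above the complex of the two partners at ωB97M-V/def2-TZVP//B3LYP-D3(BJ)/def2-SVP in the gas phase turned out 0.6 kcal/mol too low, which counts as a hit.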